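A: Here is the step as drawn: `COC/[CH:6]=[CH:5]\[CH2:1][N:4]=[N+:9]=[N-:3]>>COC[C@H:6]([CH:5]=[CH2:1])[N:3]=[N+:9]=[N-:4]`. On the left, C1 is a methylene carbon that carries the azide through N4. C5 is its neighbour, joined by a double bond to C6, and C6 bears the methoxymethyl group. On the right, C6 holds the azide through N3, the terminal nitrogen on the left, beside the methoxymethyl group, and C5 and C1 make up a terminal vinyl group.

B: Which bonds change?

A: N3-C6 forms and N4-C1 breaks. C1-C5 rises to a double bond, and C5-C6 drops to a single bond. N9 is the central nitrogen of the azide on both sides.

B: What do we call the step?

A: As drawn, from left to right, this step is a [3,3]-sigmatropic shift of an allylic azide (Winstein rearrangement).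

B: How high is its barrier, and what happens to that number as the kind of energy changes?

A: We need one convention to begin. Unless something else is named, barriers are counted from the reactant at its lowest located minimum and given in electronic energy, in the gas phase, at ωB97M-V/def2-TZVP//B3LYP-D3(BJ)/def2-SVP. For this saddle point the calculation finds a 27.2 kcal/mol barrier above the reactant at its lowest located minimum, in electronic energy at ωB97M-V/def2-TZVP//B3LYP-D3(BJ)/def2-SVP in the gas phase.

B: Now take in the zero-point energy. Where does the barrier stand?

A: That step brings us to a 26.0 kcal/mol barrier above the reactant at its lowest located minimum, in electronic energy with zero-point energy at ωB97M-V/def2-TZVP//B3LYP-D3(BJ)/def2-SVP in the gas phase.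

B: And as a shift?

A: At B3LYP-D3(BJ)/def2-SVP in the gas phase, electronic energy with zero-point energy in place of electronic energy lowers the barrier, counted from the reactant at its lowest located minimum, by 1.2 kcal/mol.

B: What is the enthalpy of activation?

A: It is the heat content of the saddle point minus that of the reactant, each being electronic energy plus zero-point and thermal energy. For this step the calculation arrives at a 25.6 kcal/mol barrier above the reactant at its lowest located minimum, in enthalpy at ωB97M-V/def2-TZVP//B3LYP-D3(BJ)/def2-SVP in the gas phase. At B3LYP-D3(BJ)/def2-SVP in the gas phase, enthalpy in place of electronic energy lowers the barrier, counted from the reactant at its lowest located minimum, by 1.6 kcal/mol.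

B: And the free energy, with the harmonic treatment?

A: The saddle point stands at a 27.0 kcal/mol barrier above the reactant at its lowest located minimum, in free energy (harmonic, 1 atm) at ωB97M-V/def2-TZVP//B3LYP-D3(BJ)/def2-SVP in the gas phase. At B3LYP-D3(BJ)/def2-SVP in the gas phase, free energy (harmonic, 1 atm) in place of electronic energy moves the barrier, counted from the reactant at its lowest located minimum, by 0.2 kcal/mol: the two values count as about the same.

B: What do the low modes after Grimme do?

A: That treatment places the step at a 26.6 kcal/mol barrier above the reactant at its lowest located minimum, in free energy (low modes after Grimme, 1 atm) at ωB97M-V/def2-TZVP//B3LYP-D3(BJ)/def2-SVP in the gas phase. At B3LYP-D3(BJ)/def2-SVP in the gas phase, free energy (low modes after Grimme, 1 atm) in place of electronic energy moves the barrier, counted from the reactant at its lowest located minimum, by 0.6 kcal/mol: the two values count as about the same.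

B: Now the standard state.

A: With the harmonic treatment, the new standard state gives a 27.0 kcal/mol barrier above the reactant at its lowest located minimum, in free energy (harmonic, 1 M) at ωB97M-V/def2-TZVP//B3LYP-D3(BJ)/def2-SVP in the gas phase. With the Grimme treatment, it gives a 26.6 kcal/mol barrier above the reactant at its lowest located minimum, in free energy (low modes after Grimme, 1 M) at ωB97M-V/def2-TZVP//B3LYP-D3(BJ)/def2-SVP in the gas phase.

B: Where does the step lead?

A: The step shows a reaction energy of 1.8 kcal/mol between the minima at the two ends of the path, in electronic energy at ωB97M-V/def2-TZVP//B3LYP-D3(BJ)/def2-SVP in the gas phase. The same path has a reaction energy of 1.9 kcal/mol between the minima at the two ends of the path, in electronic energy at B3LYP-D3(BJ)/def2-SVP in the gas phase.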